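`C/[N+:9]([CH2-:3])=[CH:4]\C#N.NC(=O)[CH:6]=[CH2:5]`

Two new bonds have to be made: C4-C5 forms and C3-C6 forms. The first reactant, `C/[N+:9]([CH2-:3])=[CH:4]\C#N`, carries a methylene end C3 with a formal negative charge and a carbon C4 that bears the cyano group, both attached to the positively charged N9. The second reactant, `NC(=O)[CH:6]=[CH2:5]`, offers the double bond C5-C6, with the amide group on C6. In the product `C[N:9]1[CH2:3][C@@H:6](C(N)=O)[CH2:5][C@@H:4]1C#N` the atoms N9, C3, C6, C5 and C4 are joined in a ring, and C5-C6 and C4-N9 each drop to a single bond. The calculated saddle point has the exo shape, with the amide carbonyl group s-cis to the double bond C5-C6.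

How high does that saddle point lie, and does the answer depend on how the height is counted? A convention is needed to begin with: the level is ωB97M-V/def2-TZVP//B3LYP-D3(BJ)/def2-SVP in the gas phase and the energies are given in electronic energy, unless something else is named; a barrier is counted from the separated molecules.

What is the bare height? The search for the saddle point ends with a barrier of -4.8 kcal/mol in electronic energy above the separated molecules at ωB97M-V/def2-TZVP//B3LYP-D3(BJ)/def2-SVP in the gas phase.

What does the vibration of the nuclei add? Zero-point energy is the vibrational energy that a molecule keeps even in its ground vibrational state. With it included, the result is a barrier of -2.8 kcal/mol in electronic energy with zero-point energy above the separated molecules at ωB97M-V/def2-TZVP//B3LYP-D3(BJ)/def2-SVP in the gas phase.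

What comes with thermal corrections? The next kind of energy yields a barrier of -3.5 kcal/mol in enthalpy above the separated molecules at ωB97M-V/def2-TZVP//B3LYP-D3(BJ)/def2-SVP in the gas phase.

And the free energy? Here the same saddle point has a barrier of 9.8 kcal/mol in free energy (harmonic, 1 atm) above the separated molecules at ωB97M-V/def2-TZVP//B3LYP-D3(BJ)/def2-SVP in the gas phase. As for the size of that step, going from electronic energy to free energy (harmonic, 1 atm) at B3LYP-D3(BJ)/def2-SVP in the gas phase raises the barrier, counted from the separated molecules, by 14.6 kcal/mol.

Does the standard state matter? At the other standard state the calculation finds a barrier of 7.9 kcal/mol in free energy (harmonic, 1 M) above the separated molecules at ωB97M-V/def2-TZVP//B3LYP-D3(BJ)/def2-SVP in the gas phase.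

What do other levels of theory make of the same geometries? Side by side, keeping the structures of the saddle point and of the minima on both sides as B3LYP-D3(BJ)/def2-SVP gave them, the barrier in electronic energy above the separated molecules in the gas phase is -7.2 kcal/mol at B3LYP-D3(BJ)/def2-SVP, 0.4 kcal/mol at B3LYP/6-31G(d), -7.3 kcal/mol at M06-2X/6-31G(d), -3.2 kcal/mol at ωB97X-D/def2-TZVP and -4.8 kcal/mol at ωB97M-V/def2-TZVP. Measured against the level of the geometry, set against B3LYP-D3(BJ)/def2-SVP, B3LYP/6-31G(d)//B3LYP-D3(BJ)/def2-SVP raises the barrier, counted from the separated molecules, by 7.6 kcal/mol, both in electronic energy in the gas phase. For the next functional, set against B3LYP-D3(BJ)/def2-SVP, M06-2X/6-31G(d)//B3LYP-D3(BJ)/def2-SVP moves the barrier, counted from the separated molecules, by 0.1 kcal/mol, which counts as about the same, both in electronic energy in the gas phase. For the third, set against B3LYP-D3(BJ)/def2-SVP, ωB97X-D/def2-TZVP//B3LYP-D3(BJ)/def2-SVP raises the barrier, counted from the separated molecules, by 4.0 kcal/mol, both in electronic energy in the gas phase.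

One question on the free energy is still open: how are the low modes handled? With the alternative treatment the step shows a barrier of 10.5 kcal/mol in free energy (low modes after Grimme, 1 atm) above the separated molecules at ωB97M-V/def2-TZVP//B3LYP-D3(BJ)/def2-SVP in the gas phase.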